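`O=[C:3]1[C@@H:11]2[C:10](c3ccccc3)=[CH:8][C@H:1]([O:7]1)[C:5](CO)=[CH:2]2`

The phenyl group stands on C10, right beside the bridgehead carbon C11, and the hydroxymethyl group stands on C5, right beside the other bridgehead carbon, C1. Drawn in full, with its labels, the step is `O=[C:3]1[C@@H:11]2[C:10](c3ccccc3)=[CH:8][C@H:1]([O:7]1)[C:5](CO)=[CH:2]2>>O=[C:3]=[O:7].OC[c:5]1[cH:1][cH:8][c:10](-c2ccccc2)[cH:11][cH:2]1`.

As drawn, from left to right, this step is a retro-Diels-Alder loss of carbon dioxide from the bicyclic adduct of a 2-pyrone and an alkyne.

The left side is one molecule: two bridgeheads, C1 and C11, each carrying one hydrogen and tied to each other by three bridges. Two of these bridges are carbon-carbon double bonds, C10-C8 and C2-C5. The third is a cyclic ester, with C3 as its carbonyl carbon and O7 as its ring oxygen. The right side is two molecules. One is carbon dioxide, built from C3, O7 and the carbonyl oxygen. The other is a biphenyl with a hydroxymethyl group, in which C5 and C10 stand para to each other.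

Two bonds break: C11-C3 and C1-O7. These two are the only links between the ester bridge and the rest of the molecule. No bond forms between atoms that were apart on the left side. O7-C3 rises to a double bond in the carbon dioxide. The carbons C1, C8, C10, C11, C2 and C5 make up the new benzene ring. Within that ring, C11-C10, C11-C2, C8-C1 and C1-C5 gain double-bond character, and C10-C8 and C2-C5 lose part of theirs.

The class is one in which one molecule becomes two; both reaction energies are taken between the separate, relaxed molecules of the two sides, the reactant side's energy being taken off the product side's; energies, geometries and harmonic frequencies alike come from B3LYP-D3(BJ)/def2-SVP, gas phase. A correction of -2.2 kcal/mol leads from this step's reaction energy of -44.7 kcal/mol in electronic energy to -46.9 kcal/mol with zero-point energy. Every vibration keeps some energy even at absolute zero, its zero-point energy; where one molecule splits, some of its vibrations turn into translation and rotation of the two parts, which takes from the product side's zero-point energy. Class aside, over 8,144 computed steps in which one molecule becomes two, none larger than 24 non-hydrogen atoms, -3.8 kcal/mol is the median correction, and from -5.0 kcal/mol to -2.4 kcal/mol lie four in five; for any such step of a class not counted here: take 3.8 kcal/mol off its electronic reaction energy; margin 1.4 kcal/mol. Counting this class alone, 367 steps give a median correction of -2.1 kcal/mol, four in five between -2.4 kcal/mol and -1.6 kcal/mol; this step lies inside that range. Knowing the class sharpens the estimate: take 2.1 kcal/mol off the electronic reaction energy of a further step to reach the one with zero-point energy, margin 0.5 kcal/mol, as far as that range reaches from the median; what the margin covers is the correction's spread, not the error of a reaction energy. The coarser rule, worked on this step, gives -48.5 kcal/mol where the calculation has -46.9 kcal/mol: 1.6 kcal/mol apart, outside the coarser rule's margin of 1.4 kcal/mol. With the class known, -44.7 kcal/mol less 2.1 kcal/mol comes to -46.8 kcal/mol, which leaves 0.1 kcal/mol to the computed -46.9 kcal/mol, inside the class's margin of 0.5 kcal/mol; of the two the class's rule lands nearer.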